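`Fc1c(F)c(F)c([N:3]=[N+:9]=[N-:8])c(F)c1F.C[C:6](C)=[CH:2]OC(F)(F)F`

The azide nitrogen N3 carries a pentafluorophenyl ring, in which all five carbons not bonded to nitrogen bear fluorine. N3 is joined to the central nitrogen N9, which carries a formal positive charge, and N9 is joined to the terminal nitrogen N8, which carries a formal negative charge and has no substituent. In the alkene, C6 carries two methyl groups and no hydrogen, whereas C2 carries one hydrogen and an oxygen, and that oxygen bears the trifluoromethyl group. The two alkene carbons are thus unlike each other: one has two carbon substituents, the other has one oxygen substituent. The reaction as drawn is `Fc1c(F)c(F)c([N:3]=[N+:9]=[N-:8])c(F)c1F.C[C:6](C)=[CH:2]OC(F)(F)F>>C[C:6]1(C)[N:8]=[N:9][N:3](c2c(F)c(F)c(F)c(F)c2F)[C@H:2]1OC(F)(F)F`. The step drawn here, read from left to right, is a 1,3-dipolar cycloaddition of an azide to an alkene.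

Reading the two sides against each other, N3 ends up bonded to C2, the carbon with the oxygen, and N8 ends up bonded to C6, the carbon with the two methyl groups. Two bonds form, N3-C2 and N8-C6. C2-C6 drops to a single bond, and N3-N9 drops to a single bond as well. The product holds a five-membered ring made of N3, N9, N8, C6 and C2, with the pentafluorophenyl ring on N3 and the trifluoromethoxy group on C2. What the drawing leaves open is the position and the energy of the transition state.

For all that follows, the level is B3LYP-D3(BJ)/def2-SVP in the gas phase, the energies are given in electronic energy and a barrier is counted from the complex of the two partners, unless something else is named. For the bonds, the charges are IAO charges and the bond orders are of Wiberg's kind, in the IAO basis. Where along the path does the transition state lie? The transition state comes at 39% of the stretch of the path in which the bonds change. The atoms to look at are the pairs that end up bonded, N3 with C2 and N8 with C6. 39% of the way along the stretch of the path in which the bonds change, the electronic energy at B3LYP-D3(BJ)/def2-SVP in the gas phase lies 24.2 kcal/mol above the complex of the two partners; N3-C2 measures 2.19 Å (bond order 0.29), N8-C6 measures 2.09 Å (0.37). How high is the barrier? The calculation arrives at a barrier that comes to 24.2 kcal/mol above the complex of the two partners, in electronic energy at B3LYP-D3(BJ)/def2-SVP in the gas phase. Beside it stands a barrier that comes to 27.1 kcal/mol above the complex of the two partners, in electronic energy at ωB97M-V/def2-TZVP//B3LYP-D3(BJ)/def2-SVP in the gas phase. How far have the bond changes come at the transition state? Judged by how far the bond changes have come at the transition state, 34% on average (under 40% early, over 60% late), the transition state is early; the per cent of the stretch says where it lies on the way, which is another measure. The path has a single stage.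

Then N3 and C2, and N8 and C6, are the atoms to look at once more. 97% of the way along the stretch of the path in which the bonds change, the electronic energy at B3LYP-D3(BJ)/def2-SVP in the gas phase lies 7.8 kcal/mol below the complex of the two partners; N3-C2 measures 1.59 Å (bond order 0.89), N8-C6 measures 1.53 Å (0.93). At 97% of that stretch the path is not yet at its end: the energy there lies 11.6 kcal/mol above the minimum at the product end of the path. For the step as a whole, the calculation gives a reaction energy that comes to -19.4 kcal/mol between the minima at the two ends of the path, in electronic energy at B3LYP-D3(BJ)/def2-SVP in the gas phase. On the same geometries the more reliable ωB97M-V/def2-TZVP gives this step a reaction energy of -27.6 kcal/mol.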